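How does this azide close onto this alkyne, and how far along is the step at its highest point?

Let us begin with what the drawing puts on the reacting atoms: `N#CC[N:5]=[N+:1]=[N-:7].C[C:8]#[C:6]c1cc(F)cc(F)c1>>C[c:8]1[n:7][n:1][n:5](CC#N)[c:6]1-c1cc(F)cc(F)c1`. As drawn, from left to right, this step is a 1,3-dipolar cycloaddition of an azide to an alkyne. In this step, partner A is `N#CC[N:5]=[N+:1]=[N-:7]`, which bears N1, N5 and N7, and partner B is `C[C:8]#[C:6]c1cc(F)cc(F)c1`, which bears C6 and C8. N5 carries the cyanomethyl group, N1 stands in the middle of the azide chain, and N7 is its free end. On the alkyne, C8 bears a methyl group and C6 bears the difluorophenyl ring. Two bonds form, N5-C6 and N7-C8. The product is a five-membered ring of three nitrogens and two carbons.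

What would one predict from that alone? From the structures alone, the forecaster reasoned that an internal alkyne would be a poor partner for an azide. The forecaster thought that neither partner would be strongly polarized toward the other, and that the frontier orbital match would therefore be weak. The forecaster guessed a barrier from that weak match.

The two ends of the alkyne were expected to behave differently. The forecaster expected N5-C6 to lag, with the cyanomethyl group and the aryl ring meeting at that contact. It reasoned that charge or radical character at C6 would spread into the difluorophenyl ring, which would make advancing N7-C8 the cheaper route. It thought that the terminal nitrogen N7 would be the more reactive end of the azide. The forecaster concluded that N7-C8 would run clearly ahead of N5-C6, with the two forming distances well separated.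

Now to the calculation. The path runs in one stage. The optimised saddle point has lengths of 2.24 Å for N5-C6 and 2.13 Å for N7-C8 at the transition state. The forecast of 2.32 Å for N5-C6 turned out 0.08 Å too long, which counts as a hit. For the other contact, the forecast of 2.12 Å for N7-C8 turned out 0.01 Å too short, which counts as a hit.

How far has each new bond come? For the next questions, charges are IAO charges and bond orders are Wiberg bond orders in the IAO basis, at B3LYP-D3(BJ)/def2-SVP. In the saddle-point structure, N5-C6 stands at 20% of its change in bond order at the transition state, and N7-C8 stands at 24% of its change in bond order. The two forming bonds show a synchronicity of 0.91 at the transition state. Comparing the two contacts, the blind forecast that N7-C8 would be further along than N5-C6 at the transition state does not hold: at the transition state, N7-C8 and N5-C6 are about equally far along. The bonds in the azide chain and the alkyne carry a bond order of 2.13 for N1-N7 at the transition state and a bond order of 2.43 for C6-C8. Where does this point lie on the path? The transition state is early, and the two forming bonds have made 22% of their change in bond order on average at the transition state.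

Which partner gives electrons on the way up? Partner B has given up 0.04 e of charge at the transition state, and partner A has taken up 0.04 e of charge at the transition state.

That leaves the height of the step. Throughout, the level is ωB97M-V/def2-TZVP//B3LYP-D3(BJ)/def2-SVP in the gas phase, the energies are given in electronic energy and a barrier is counted from the complex of the two partners, unless something else is named. The partners have to pass over a barrier of 24.8 kcal/mol in electronic energy above the complex of the two partners at ωB97M-V/def2-TZVP//B3LYP-D3(BJ)/def2-SVP in the gas phase. The blind forecast of 27.0 kcal/mol for the barrier in electronic energy above the complex of the two partners at ωB97M-V/def2-TZVP//B3LYP-D3(BJ)/def2-SVP in the gas phase turned out 2.2 kcal/mol too high.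

And where does the step end? The ring closes with a -65.5 kcal/mol reaction energy in electronic energy between the minima at the two ends of the path at ωB97M-V/def2-TZVP//B3LYP-D3(BJ)/def2-SVP in the gas phase.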